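`Fc1c(F)c(F)c(-[c:6]2nc[cH:3][n:9][n:1]2)c(F)c1F.c1csc([C:2]#[CH:5])c1`

Note to self: read the labels slowly on this one. In the nitrogen ring, C6 carries the pentafluorophenyl group and sits next to N1 and to an unlabelled ring nitrogen. C3 carries a hydrogen and sits next to N9, so N1 and N9 are the bonded pair of nitrogens on the far side from the unlabelled one. On the alkyne, C2 carries the thienyl group and C5 carries a hydrogen. The whole step as drawn: `Fc1c(F)c(F)c(-[c:6]2nc[cH:3][n:9][n:1]2)c(F)c1F.c1csc([C:2]#[CH:5])c1>>Fc1c(F)c(F)c(-[c:6]2nc[cH:3][c:2](-c3cccs3)[cH:5]2)c(F)c1F.[N:9]#[N:1]`.

Going through the drawing, C6-C5 and C3-C2 are the new bonds, while C6-N1 and N9-C3 break. N1 and N9 leave as dinitrogen. What stays behind is a six-membered ring with one nitrogen in it, and C5 stands between C6 and C2 there, so the two substituents end up on that ring with C5 between them.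

As drawn, from left to right, this step is a Diels-Alder reaction of a triazine or pyridazine with an alkyne in which dinitrogen leaves in the same kinetic step. From the saddle point the path followed at this level leads down to the aromatic ring and dinitrogen and passes the bicyclic adduct's geometry without stopping at a minimum.

Open questions for these notes: how high is the saddle point, what is the reaction energy, and how far do those numbers differ from level to level?

The saddle point and the minima on both sides were optimised at B3LYP-D3(BJ)/def2-SVP, and every other level below is a single point on those geometries. For these notes, unless something else is named, barriers are counted from the separated molecules and given in electronic energy, in the gas phase, at B3LYP-D3(BJ)/def2-SVP. The geometry's own level places the saddle point at a 21.0 kcal/mol barrier in electronic energy above the separated molecules at B3LYP-D3(BJ)/def2-SVP in the gas phase. For the overall step it has a -101.0 kcal/mol reaction energy in electronic energy between the separate, relaxed molecules of the two sides at B3LYP-D3(BJ)/def2-SVP in the gas phase.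

What happens when the basis set is swapped and the functional stays? On those geometries the calculation gives a 19.4 kcal/mol barrier in electronic energy above the separated molecules at B3LYP-D3(BJ)/6-31G(d)//B3LYP-D3(BJ)/def2-SVP in the gas phase. Beside it stands a -101.0 kcal/mol reaction energy in electronic energy between the separate, relaxed molecules of the two sides at B3LYP-D3(BJ)/6-31G(d)//B3LYP-D3(BJ)/def2-SVP in the gas phase. From B3LYP-D3(BJ)/def2-SVP to B3LYP-D3(BJ)/6-31G(d)//B3LYP-D3(BJ)/def2-SVP the barrier, counted from the separated molecules, falls by 1.6 kcal/mol; both barriers are in electronic energy in the gas phase.

Next, keep that basis set and take the dispersion term off. What does the saddle point come to now? On the same geometries it stands at a 29.7 kcal/mol barrier in electronic energy above the separated molecules at B3LYP/6-31G(d)//B3LYP-D3(BJ)/def2-SVP in the gas phase. The overall step comes out as a -96.6 kcal/mol reaction energy in electronic energy between the separate, relaxed molecules of the two sides at B3LYP/6-31G(d)//B3LYP-D3(BJ)/def2-SVP in the gas phase. From B3LYP-D3(BJ)/def2-SVP to B3LYP/6-31G(d)//B3LYP-D3(BJ)/def2-SVP the barrier, counted from the separated molecules, rises by 8.7 kcal/mol; both barriers are in electronic energy in the gas phase.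

Two levels remain, and each swaps functional and basis set at once. Take them one at a time. On the same geometries the next one gives a 20.7 kcal/mol barrier in electronic energy above the separated molecules at PBE0-D3(BJ)/def2-TZVP//B3LYP-D3(BJ)/def2-SVP in the gas phase. Its overall step stands at a -101.4 kcal/mol reaction energy in electronic energy between the separate, relaxed molecules of the two sides at PBE0-D3(BJ)/def2-TZVP//B3LYP-D3(BJ)/def2-SVP in the gas phase. From B3LYP-D3(BJ)/def2-SVP to PBE0-D3(BJ)/def2-TZVP//B3LYP-D3(BJ)/def2-SVP the barrier, counted from the separated molecules, moves by 0.3 kcal/mol: the two values count as about the same; both barriers are in electronic energy in the gas phase.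

And the last one? Here the saddle point sits at a 25.8 kcal/mol barrier in electronic energy above the separated molecules at M06-2X/def2-TZVP//B3LYP-D3(BJ)/def2-SVP in the gas phase. For the overall step there is a -102.1 kcal/mol reaction energy in electronic energy between the separate, relaxed molecules of the two sides at M06-2X/def2-TZVP//B3LYP-D3(BJ)/def2-SVP in the gas phase. From B3LYP-D3(BJ)/def2-SVP to M06-2X/def2-TZVP//B3LYP-D3(BJ)/def2-SVP the barrier, counted from the separated molecules, rises by 4.8 kcal/mol; both barriers are in electronic energy in the gas phase.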